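`CN1CCC(Sc2cn(C)c3cc[c:1]([I:3])cc23)CC1.[Cu:2]<-1(<-[n]2c(cc(C(C)(C)C)cc2)-c2[n]1ccc(C(C)(C)C)c2)[N:4]1C(=O)CCC1`

The organic partner is an indole with a methyl on its ring nitrogen, a sulfur on the pyrrole ring that leads to a methylpiperidine, and iodine I3 bound to C1 of the benzene ring. Here is the step, the iodoindole thioether with its copper amidate partner: `CN1CCC(Sc2cn(C)c3cc[c:1]([I:3])cc23)CC1.[Cu:2]<-1(<-[n]2c(cc(C(C)(C)C)cc2)-c2[n]1ccc(C(C)(C)C)c2)[N:4]1C(=O)CCC1>>[Cu:2]<-1([N:4]2C(=O)CCC2)(<-[n]2c(-c3cc(cc[n]31)C(C)(C)C)cc(cc2)C(C)(C)C)([c:1]1cc2c(n(cc2SC2CCN(CC2)C)C)cc1)[I:3]`. The two drawn molecules make up a single complex at the start. The ligands of Cu2 at the start include di-tert-butylbipyridine and a deprotonated pyrrolidinone. At the start the aryl halide lies beside the complex and is not bound to Cu2, so the barrier holds its whole approach. In the drawing Cu2-C1 and Cu2-I3 form, and C1-I3 breaks. The drawing shows an oxidative addition of an aryl halide to a neutral copper complex. Arrows in the drawing mark ligands that give both electrons of the bond. The origin of the structures and energies is a neural network potential, OrbMol v2. All three points were computed with paired spins, as a singlet.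

The forecaster had the drawing, the kind of step, the method and a note on the starting form, and no number. The forecaster read the amidate nitrogen as a strong anionic donor and the bipyridine, with its tert-butyl groups, as an electron-rich neutral chelate, and together they left Cu2 able to push density into the carbon-iodine antibonding orbital. It judged that copper still gave up its filled shell reluctantly, and that the step was demanding. The electron-rich indole with its remote sulfur offered no activation of C1, which seemed to add a little to the barrier, while hydrogens on both neighbouring carbons left the approach unhindered. It reasoned that the start was a stabilised pair held by dispersion, which added to the apparent climb. The saddle was pictured as three-centred with the iodide bridging, and as late because the barrier was high, with Cu2-C1 already near its final length and C1-I3 clearly stretched. The end was seen as a crowded copper species in a strongly oxidising state, whose new bonds only partly repaid the lost carbon-iodine bond, leaving the step uphill even with help from the amidate donor.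

What did the calculation give? OrbMol v2 imitates ωB97M-V/def2-TZVPD, and a small network trained at that level on like steps corrected the electronic energies. Zero-point energy is left out of the electronic energies. The zero is the first minimum, in gas-phase electronic energy. The step takes a climb of 27.4 kcal/mol to the saddle point. The start is one located arrangement of the partners, in one conformer, which need not be the lowest. The forecast of 25.0 kcal/mol for the barrier proved 2.4 kcal/mol too low. The step ends 22.1 kcal/mol above its start. The guess for the end minus the start, 11.0 kcal/mol, came out 11.1 kcal/mol too low. That leaves a return barrier of 5.3 kcal/mol.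

Now for the bonds at the metal. At the saddle point Cu2-C1 is 2.06 Å, in the second minimum 1.91 Å. For Cu2-C1 at the transition state the forecast stood at 2.00 Å, 0.06 Å too short. C1-I3 is 2.10 Å in the first minimum, 2.43 Å at the saddle and 3.09 Å in the second minimum. For C1-I3 at the saddle the guess stood at 2.40 Å, 0.03 Å too short. Cu2-I3 moves from 2.52 Å at the transition state to 2.49 Å in the second minimum. Cu2-N4 is 1.98 Å at the saddle and 1.89 Å in the second minimum. The angle C1-Cu2-I3 passes from 63° at the transition state to 88° in the second minimum. The angle N4-Cu2-C1 is 91° in the transition state and 83° in the second minimum. Only this step of the cycle was calculated. At the end of this step one nitrogen of the chelating ligand is held only loosely by copper.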